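The bonds to be made and broken can be read straight from the drawn reaction, `Fc1ccccc1[C:10]([CH:8]=[C:3]=[O:6])=[O:2].C1C[C:1](=[O:4])C1>>Fc1ccccc1[C:10]1=[CH:8][C:3](=[O:6])[O:4][C:1]2(CCC2)[O:2]1`. Two bonds form, O2-C1 and C3-O4, and no bond breaks: every other drawn change is a bond going from double to single or from single to double.

Take the ketene `[O:6]=[C:3]=[CH:8][C:10](=[O:2])c1ccccc1F`. C3 is the middle carbon of the ketene unit, doubly bonded to both O6 and C8. C8 carries one hydrogen and is joined to C10, and C10 is a ketone carbon that carries O2 and the fluorophenyl ring. The other partner, `[O:4]=[C:1]1CCC1`, brings a four-membered carbon ring with C1 as its carbonyl carbon and O4 as its oxygen.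

O2, C10, C8 and C3 make a chain, and the carbonyl unit of C1 and O4 has to span its two ends: O2 goes to C1, and O4 goes to C3. Count round the new ring: C10, C8, C3, O4, C1, O2. That is a six-membered ring, closed by the two new bonds. C1-O4 drops to a single bond, and O2-C10 drops to a single bond. C8-C3 drops to a single bond too, and C10-C8 rises to a double bond. C3 and O6 are drawn doubly bonded on both sides of the arrow.

In the product `[O:6]=[C:3]1[CH:8]=[C:10](c2ccccc2F)[O:2][C:1]2(CCC2)[O:4]1`, C1 holds two oxygens, O2 and O4, and stays in the four-membered carbon ring, so that atom is shared between the two rings. C3 is now the carbonyl carbon of a ring ester, with O6 outside the ring and O4 inside it. C10 keeps the fluorophenyl ring and stands at one end of a carbon-carbon double bond within the new ring.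

The question for the calculation is how high the barrier of this step stands.

Energies are electronic, at B3LYP-D3(BJ)/def2-SVP; the barrier is counted from the complex of the two partners; each number in a solvent rests on single points at the gas-phase geometries and is set against the gas phase; 0.5 kcal/mol or less counts as about the same. The calculation finds a barrier of 7.4 kcal/mol in the gas phase. The conductor-like model raises the barrier by 0.5 kcal/mol in acetonitrile and raises it by 0.4 kcal/mol in toluene: both count as about the same as in the gas phase. SMD lowers the barrier by 0.1 kcal/mol in acetonitrile and lowers it by 0.1 kcal/mol in toluene: both count as about the same as in the gas phase. For acetonitrile SMD leaves the barrier 0.6 kcal/mol below the conductor-like model's, the larger of the two gaps between the models. Charges are IAO charges. The labelled atoms are, as drawn, the ketene carbons C3 and C8, the ketene oxygen O6, the ketone carbon C10 with its oxygen O2, and the ring carbonyl carbon C1 with its oxygen O4; at them O2-C1 and C3-O4 form, C10-C8 rises to a double bond, and O2-C10, C8-C3 and C1-O4 drop to single bonds. The labelled atoms bear about as much charge, whatever its sign, at the transition state as at the reactant end of the path. In every 100 steps computed alike whose labelled atoms bear about as much charge, signs aside, at the transition state, acetonitrile in the conductor-like model lowers the barrier in 47, raises it in 18 and leaves it about the same in 35: this step belongs to the 35 with about the same barrier; in SMD acetonitrile leaves this step's barrier about the same.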